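Let us look at what sits on the reacting atoms in `CS(=O)(=O)[N:1]=[N+:3]=[N-:7].C[Si](C)(C)[C:4]#[CH:6]>>C[Si](C)(C)[c:4]1[n:1](S(C)(=O)=O)[n:3][n:7][cH:6]1`. N1 bears a sulfonyl group, whose sulfur also holds a methyl group and two oxygens, and N1 is joined to N3, which is joined to N7. N3 carries a formal positive charge, and N7, at the end of the chain, carries a formal negative charge and no substituent. In the other molecule a triple bond joins C4 and C6; C4 bears the trimethylsilyl group, with three methyl groups on its silicon, and C6 bears a hydrogen. Partner A is `CS(=O)(=O)[N:1]=[N+:3]=[N-:7]`, which bears N1, N3 and N7, and partner B is `[CH:6]#[C:4][Si](C)(C)C`, which bears C4 and C6. The product `C[Si](C)(C)[c:4]1[cH:6][n:7][n:3][n:1]1S(C)(=O)=O` contains a five-membered ring. Two new bonds have to form, N1-C4 and N7-C6.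

The step drawn here, read from left to right, is a 1,3-dipolar cycloaddition of an azide to an alkyne.

We now have questions for the board. Do the two new bonds arise in one stage or in two? Where between the two ends does the saddle point lie? Which partner gives up electrons? How high is the barrier, and what does it cost to bend each partner into shape?

We begin with the geometry. The saddle point shows N1-C4 at 2.37 Å and N7-C6 at 1.99 Å at the transition state. The charges are IAO charges and the bond orders are of Wiberg's kind, in the IAO basis, at B3LYP-D3(BJ)/def2-SVP. At this point on the path we read an N7-C6 bond order of 0.40 at the transition state and an N1-C4 bond order of 0.21. N7-C6 has covered 30% of the way to its product bond order, and N1-C4 has covered 17% of the way to its product bond order. Along the path N7-C6 changes before N1-C4. Along the path the bonds change in one stage, and the transition state is early.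

On the question of electrons, partner B has given up 0.13 e of charge at the transition state, and partner A has taken up 0.13 e of charge at the transition state.

Now we come to the energies. The level is ωB97M-V/def2-TZVP//B3LYP-D3(BJ)/def2-SVP in the gas phase, the energies are given in free energy (low modes after Grimme, 1 atm) and a barrier is counted from the separated molecules, unless something else is named. The calculation places in front of the two molecules a barrier of 31.7 kcal/mol above the separated molecules, in free energy (low modes after Grimme, 1 atm) at ωB97M-V/def2-TZVP//B3LYP-D3(BJ)/def2-SVP in the gas phase. We can split the electronic climb into its parts on the board. The 23.1 kcal/mol of electronic energy to distort partner A, the 7.3 kcal/mol of electronic energy to distort partner B and the electronic interaction energy of -22.3 kcal/mol between them add up to the barrier of 8.1 kcal/mol in electronic energy above the separated molecules at B3LYP-D3(BJ)/def2-SVP in the gas phase.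

Where does the step end? Past the saddle point, the ring closes at a reaction energy of -43.8 kcal/mol between the separate, relaxed molecules of the two sides, in free energy (low modes after Grimme, 1 atm) at ωB97M-V/def2-TZVP//B3LYP-D3(BJ)/def2-SVP in the gas phase.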